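`CN(C)C(=O)[CH:9]=[N+:8]=[N-:4].C[C:5]([N+](=O)[O-])=[CH2:6]`

The bonds change within a ring of five atoms: C9, N8 and N4 from one molecule, C6 and C5 from the other. To name the two, partner A is `CN(C)C(=O)[CH:9]=[N+:8]=[N-:4]`, which bears N4, N8 and C9, and partner B is `[CH2:6]=[C:5](C)[N+](=O)[O-]`, which bears C5 and C6.

What has to happen for the ring to close? Two new bonds are needed. C9-C5 forms, joining the carbon that carries the dimethylamide group to the carbon that carries both a methyl group and the nitro group. N4-C6 forms, joining the terminal nitrogen to the unsubstituted methylene end. Inside partner B, C5-C6 drops to a single bond. In the drawn product C9 is singly bonded to N8, and N8 and N4 share a double bond.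

How close have the two ends come at the saddle point? The optimised structure shows C9-C5 at 2.26 Å and N4-C6 at 2.04 Å at the transition state. For scale, the finished ring has C9-C5 at 1.56 Å at the product end of the path and N4-C6 at 1.47 Å.

What do these distances mean in terms of bonding? Here bond orders are Wiberg bond orders in the IAO basis and charges are IAO charges, at B3LYP-D3(BJ)/def2-SVP. On that measure the bond order of N4-C6 at the transition state, 0.44, is larger than that of C9-C5, 0.33. Within the old framework the calculation finds a bond order of 1.43 for C5-C6 at the transition state and a bond order of 2.26 for N8-N4.

Where between reactants and product does this point lie? Averaged over the pair, the two forming bonds have made 39% of their change in bond order on average. Accordingly the transition state is early, and the path has a single stage.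

Which partner hands electrons to the other? The frontier orbitals offer two directions, and the gap from the HOMO of partner A to the LUMO of partner B at B3LYP-D3(BJ)/def2-SVP, 3.9 eV, is smaller than the gap from the HOMO of partner B to the LUMO of partner A at B3LYP-D3(BJ)/def2-SVP, 6.4 eV. The fragment charges speak on the same question: partner A has given up 0.13 e of charge at the transition state.

Now the energies, for which a convention is needed: barriers are counted from the complex of the two partners; unless something else is named they are given in electronic energy, in the gas phase, at ωB97M-V/def2-TZVP//B3LYP-D3(BJ)/def2-SVP.

What does it cost to bend each partner into the shape it has at the saddle point? Partner A has to leave the linear arrangement of C9, N8 and N4 as drawn, and the carbons of partner B have to make room for a fourth neighbour each. In numbers, the electronic distortion energy of partner A at B3LYP-D3(BJ)/def2-SVP in the gas phase, 23.9 kcal/mol, is larger than that of partner B, 11.6 kcal/mol. Against this cost stands an electronic interaction energy of -27.3 kcal/mol between the two distorted partners at the transition state at B3LYP-D3(BJ)/def2-SVP in the gas phase.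

How high is the climb from the complex? The computed answer is a 23.4 kcal/mol barrier in electronic energy above the complex of the two partners at ωB97M-V/def2-TZVP//B3LYP-D3(BJ)/def2-SVP in the gas phase.

And where does the step end? The five-membered ring lies at a reaction energy in electronic energy between the minima at the two ends of the path at ωB97M-V/def2-TZVP//B3LYP-D3(BJ)/def2-SVP in the gas phase that comes to -21.9 kcal/mol.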